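`COc1cccc([N+:1](=[CH2:2])[CH-:7]/[CH:6]=[CH:4]\[CH3:9])c1`

H9-C2 has to be made and H9-C9 has to be broken in this reaction: `COc1cccc([N+:1](=[CH2:2])[CH-:7]/[CH:6]=[CH:4]\[CH3:9])c1>>COc1cccc([N:1]([CH3:2])/[CH:7]=[CH:6]\[CH:4]=[CH2:9])c1`.

The step drawn here, read from left to right, is a [1,6] shift of hydrogen from a methyl group, cis to the dipole on the far carbon of the vinyl group, to the methylene end of a vinyl azomethine ylide, giving an N-methyl-1-aminodiene.

What is the molecule on the left? It is an overall neutral ylide with two formal charges: N1 carries the plus charge and is drawn double-bonded to C2, and C7 carries the minus charge. From C7 a carbon chain runs through C6 and C4 to C9, and C4-C6 is its double bond, with C7 and C9 cis across it.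

What is the molecule on the right? It is an aminodiene with no formal charge on any atom. Neither N1 nor C7 bears one here, and the same carbon chain now ends in a methylene group at C9. N1 and C4 stand cis across C6-C7.

Which other bonds differ between the two sides? N1-C2 drops to a single bond, and C4-C6 drops to a single bond. C9-C4 rises to a double bond, and C6-C7 rises to a double bond.

What is at the two carbons that exchange H9? On the left, C9 is a methyl carbon with three hydrogens, H9 among them, and C2 is a methylene carbon with two. On the right, C2 is the methyl carbon, holding the former H9 and two further hydrogens, and C9 has two hydrogens.

What else is at N1? It bears an aryl ring with a methoxy group meta to N1.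

A reaction energy here is the product side's energy less the reactant side's, taken between the reactant and the product, each at its lowest located minimum; energies, geometries and harmonic frequencies alike come from B3LYP-D3(BJ)/def2-SVP, gas phase; throughout this class one molecule becomes another. For this step the calculation gives a reaction energy of -25.3 kcal/mol in electronic energy and of -24.1 kcal/mol with zero-point energy: its correction is +1.2 kcal/mol. The correction is a change in zero-point energy, the energy that every vibration keeps even at absolute zero: no molecule is gained or lost here, so the correction reflects stiffer or softer vibrations, not more or fewer of them. Leaving the class aside and counting all 17,607 computed steps in which one molecule becomes another, none larger than 26 non-hydrogen atoms, the median correction is 0.0 kcal/mol, four in five from -0.9 kcal/mol to +1.9 kcal/mol; a step of an unknown class can go by the rule by the count of molecules: its electronic reaction energy alone, with a margin of 1.9 kcal/mol. Among 127 counted steps of this class the median correction is +1.0 kcal/mol; +0.6 kcal/mol to +1.6 kcal/mol holds four in five; the step told here stands inside that range. The reaction energy with zero-point energy of a further step of this class is estimated as its electronic reaction energy plus 1.0 kcal/mol, the margin being 0.6 kcal/mol (how far that range reaches from its median: at least four in five of the counted steps stay within that margin); what the margin covers is the correction's spread, not the error of a reaction energy; a class whose margin is over half of its median (0.6 kcal/mol on 1.0 kcal/mol) settles the correction's sign in four cases of five and leaves its size between +0.6 kcal/mol and +1.6 kcal/mol: the sign carries over, the amount does not. On this step the rule by the count of molecules adds nothing: -25.3 kcal/mol against -24.1 kcal/mol computed, 1.2 kcal/mol apart, inside the count's margin of 1.9 kcal/mol. The class's rule, worked likewise: -25.3 kcal/mol plus 1.0 kcal/mol gives -24.3 kcal/mol, and that lies 0.2 kcal/mol from the computed -24.1 kcal/mol, inside the class's margin of 0.6 kcal/mol; on this step the class's rule is the closer of the two.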